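Which bonds have to be made and broken in `F[C:6]F.C1C[CH:2]=[C:9](C2OCCO2)C1>>F[C:6]1(F)[C@H:2]2CCC[C@@:9]12C1OCCO1`?

The bonds to make are C6-C2 and C6-C9, both at the same carbon, and the double bond C2-C9 drops to a single bond. As drawn, from left to right, this step is an addition of a singlet carbene to an alkene (cyclopropanation). Two molecules stand on the left. The carbene `F[C:6]F` is a lone carbon, C6, carrying two fluorine atoms and bonded to nothing else. The alkene `[CH:2]1=[C:9](C2OCCO2)CCC1` is a cyclopentene that bears one substituent. C2 is the alkene carbon that carries a hydrogen, and its neighbour in the ring is a methylene group. C9 is the other alkene carbon, also with a ring methylene neighbour, and it bears a dioxolane ring, joined through the carbon that stands between that ring's two oxygen atoms. One molecule stands on the right, `F[C:6]1(F)[C@H:2]2CCC[C@:9]21C1OCCO1`, in which a cyclopropane ring is fused to the five-membered ring. The fused bond is C2-C9. C6 is the third atom of the cyclopropane ring and is bonded to C2, to C9 and to its two fluorine atoms. The product is drawn with a defined configuration at C2 and at C9.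

The comparison is of electronic energies in the gas phase; both levels are run on one set of geometries, from B3LYP-D3(BJ)/def2-SVP; by reaction energy is meant the difference between the separate, relaxed molecules of the two sides. At B3LYP/def2-SVP this step's reaction energy is -53.7 kcal/mol; at B3LYP-D3(BJ)/def2-SVP it is -57.5 kcal/mol, a shift of -3.8 kcal/mol. In this class, with 153 steps counted, the median shift is -4.2 kcal/mol, with eight of ten between -7.0 kcal/mol and -3.4 kcal/mol; this step is among those counted and lies inside that span. Given a further step of the class, its reaction energy at B3LYP/def2-SVP less 4.2 kcal/mol stands for the one at B3LYP-D3(BJ)/def2-SVP; 2.8 kcal/mol is the margin, as far as that span reaches from the median; it is the shift's spread that the margin measures: how near either level comes to the true value is another matter; the margin, 2.8 kcal/mol, is more than half of the median's 4.2 kcal/mol: the rule tells which way the reaction energy shifts rather than by how much. Worked on this step, -53.7 kcal/mol less 4.2 kcal/mol makes -57.9 kcal/mol; the value computed at B3LYP-D3(BJ)/def2-SVP is -57.5 kcal/mol, 0.4 kcal/mol away, inside the margin; taken over unchanged, the value at B3LYP/def2-SVP would lie 3.8 kcal/mol from the one at B3LYP-D3(BJ)/def2-SVP.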